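`O=[C:7]1[CH2:1][CH:2]=[CH:8][C@H:3](C(F)(F)F)[O:4]1`

Which bonds have to be made and broken when this ring gives up carbon dioxide?

The bonds to name are C1-C7 and C3-O4 in `O=[C:7]1[CH2:1][CH:2]=[CH:8][C@H:3](C(F)(F)F)[O:4]1>>O=[C:7]=[O:4].FC(F)(F)/[CH:3]=[CH:8]/[CH:2]=[CH2:1]`.

The step drawn here, read from left to right, is a retro-hetero-Diels-Alder loss of carbon dioxide from a 3,6-dihydro-2-pyranone to a diene.

Both of these bonds break, and no new bond forms. The reactant, `O=[C:7]1[CH2:1][CH:2]=[CH:8][C@H:3](C(F)(F)F)[O:4]1`, is a six-membered ring of C7, C1, C2, C8, C3 and O4. C7 carries a carbonyl oxygen as well as O4, and this ester group stands in the ring. C1 is a methylene group between C7 and C2. C2 and C8 share the double bond of the ring. C3 holds one hydrogen and the trifluoromethyl group, and it is the stereocentre as drawn. C1-C2, C8-C3 and O4-C7 each rise to a double bond, and C2-C8 drops to a single bond. One product, `O=[C:7]=[O:4]`, is carbon dioxide, built from C7, O4 and the carbonyl oxygen. The other, `[CH2:1]=[CH:2]/[CH:8]=[CH:3]/C(F)(F)F`, is the diene, with its methylene end at C1 and the trifluoromethyl group on C3, and its double bond between C8 and C3 is drawn trans.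

The barriers told here are electronic energies, all at B3LYP-D3(BJ)/def2-SVP; no structure was relaxed in a solvent model: each such model acts on the gas-phase geometries as they are; each barrier stands above the reactant at its lowest located minimum.

The barrier of this step is 43.6 kcal/mol in the gas phase, 42.4 kcal/mol in a conductor-like polarizable continuum model of toluene, a shift of -1.2 kcal/mol with the change of medium.

In the class as counted, 493 steps, a median shift of -1.2 kcal/mol is found, and a span of -2.2 kcal/mol to -0.4 kcal/mol for eight of ten; this step, itself counted, lies within that span.

Turning to a further step of this class, its barrier in the gas phase less 1.2 kcal/mol stands for the one in the conductor-like model of toluene, the margin being 1.0 kcal/mol (so far does the span reach from its median); the margin speaks of the shift alone and leaves open whether the continuum model is right; more than half of the median shift is margin here (1.0 kcal/mol of 1.2 kcal/mol): the direction carries to a further step, the size much less so.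

For the step at hand, 43.6 kcal/mol less 1.2 kcal/mol gives 42.4 kcal/mol, the very value computed in the conductor-like model of toluene, to the tenth; had nothing been taken off, 1.2 kcal/mol would lie between the two.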